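On the reacting atoms of `[H]/N=[C:2](/C)[N:6](N)[C@H:5](N)[OH:8]>>N/[N:6]=[CH:5]/N.[H]/N=[C:2](/C)[OH:8]` sit an imine group and a methyl group at C2, an amino group at N6, and an amino group, a hydroxyl group and one hydrogen at C5. A class means here the same pattern of bonds that form, break or change their order, between the same elements; its members are steps of two public data sets, computed anew.

The reactant `[H]/N=[C:2](/C)[N:6](N)[C@H:5](N)[OH:8]` is a single open-chain molecule. N6 has three neighbours, C2, C5 and the nitrogen of its amino group, and it bears no hydrogen. C2 has a double bond to the imine nitrogen, which carries one hydrogen, and single bonds to the methyl carbon and to N6. C5 carries four different substituents and is drawn as a stereocentre. It links N6 to O8, the oxygen of the hydroxyl group, and O8 carries one hydrogen. The bonds to the two amino groups, to the imine nitrogen and to the methyl carbon all stay as drawn, and the hydrogens on C5 and O8 stay on those atoms.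

Two bonds break in this step: N6-C2 and C5-O8. One bond forms: C2-O8. C5-N6 rises to a double bond. O8 thus passes from C5 to C2 with its hydrogen, and the one molecule splits into two. At the saddle point, C2, N6, C5 and O8 form a ring of four atoms. The first product, `N/[CH:5]=[N:6]/N`, has a new double bond between C5 and N6, and the stereocentre at C5 is gone. In the second product, `[H]/N=[C:2](/C)[OH:8]`, C2 now bears the hydroxyl group beside its imine and methyl groups.

On geometries from B3LYP-D3(BJ)/def2-SVP throughout: electronic energies in the gas phase, with barriers from the minimum at the reactant end of the path. The barrier of this step: 77.1 kcal/mol at M06-2X/def2-TZVP; 74.0 kcal/mol at ωB97M-V/def2-TZVP; the move, -3.1 kcal/mol. The 143 steps of its class computed alike show -3.2 kcal/mol in the median for that change, eight of ten between -3.8 kcal/mol and -2.0 kcal/mol: this step lies inside that span. Add the class's median to a barrier at M06-2X/def2-TZVP: in eight of ten or more of these steps the sum lay within 1.2 kcal/mol of the barrier at ωB97M-V/def2-TZVP; on a next step of the class allow for as much. On this step itself 77.1 kcal/mol with the median added gives 73.9 kcal/mol, 0.1 kcal/mol from the 74.0 kcal/mol at ωB97M-V/def2-TZVP: within that allowance; taken as it is, the barrier at M06-2X/def2-TZVP misses that at ωB97M-V/def2-TZVP by 3.1 kcal/mol; this step is one of the 143 steps counted.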